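The question is which bonds change in the step `C[C:9]1=C[C:6](C)=[C:3](C)[C:4]1=O>>C[C:9]1=C[C:6]1(C)[C:3](C)=[C:4]=O`, and how far and which way its barrier is corrected. Methyl groups sit on C9, C6 and C3, and C4, which stands between C3 and C9, carries the carbonyl oxygen. In this step, as in every member of its class, a carbon-carbon bond forms, a carbon-carbon bond breaks, a carbon-carbon single bond becomes a double bond and a carbon-carbon double bond becomes a single bond; the members are steps that start from one molecule, all from two public data sets and recomputed here. Membership goes by the changing bonds and by which of them share an atom, not by what else the molecule bears; the largest member has 10 non-hydrogen atoms. The reactant `C[C:9]1=C[C:6](C)=[C:3](C)[C:4]1=O` is a cyclopentadienone with three methyl groups: a five-membered ring ketone with two carbon-carbon double bonds in the ring. One of these double bonds joins C3 to C6. The other joins C9 to the one ring carbon that has no label and bears a hydrogen, and this carbon is also bonded to C6, so C6 and C9 are both its neighbours. A new bond forms between C9 and C6, and C4-C9 breaks. C4-C3 rises to a double bond, and C3-C6 drops to a single bond. At the saddle point the reacting atoms C9, C6, C3 and C4 form a ring of four atoms. The product `C[C:3](=[C:4]=O)[C:6]1(C)C=[C:9]1C` has a new three-membered ring, a cyclopropene made of C9, C6 and the unlabelled carbon. C6 now has four carbon neighbours: its methyl group, C3, C9 and the unlabelled carbon. Outside the ring stands a ketene group, in which C3 bears its methyl group and C4 bears only C3 and the oxygen. Measured from the minimum at the reactant end of the path, the two barriers share one level, B3LYP-D3(BJ)/def2-SVP in the gas phase, which also gave geometries and harmonic frequencies; in this class one molecule passes through the saddle point. The zero-point energy is the vibrational energy left at absolute zero; the saddle point's share less the starting point's is added to the electronic barrier. In electronic energy the barrier is 83.6 kcal/mol, with zero-point energy 80.6 kcal/mol: this step's correction comes to -3.0 kcal/mol. -2.6 kcal/mol is the median correction over 812 of the class's steps, and -3.5 kcal/mol to -1.4 kcal/mol holds four in five of them; the step told here lies inside that range. Taking 2.6 kcal/mol off the electronic barrier of each of these steps gave the one with zero-point energy to within 1.2 kcal/mol in at least four cases in five: the margin to keep. Here: 81.0 kcal/mol with the median correction, 80.6 kcal/mol by the calculation: 0.4 kcal/mol apart, inside the margin.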